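`CC(=O)[N-:9]/[N+:4](C)=[N:1]/C.C/[CH:5]=[CH:8]/[N+](=O)[O-]`

The bonds to be made are N1-C8 and N9-C5 in `CC(=O)[N-:9]/[N+:4](C)=[N:1]/C.C/[CH:5]=[CH:8]/[N+](=O)[O-]>>CC(=O)[N:9]1[N:4](C)[N:1](C)[C@@H:8]([N+](=O)[O-])[C@@H:5]1C`. As drawn, from left to right, this step is a 1,3-dipolar cycloaddition of an azimine to an alkene. The azimine is a chain of three nitrogens, N9, N4 and N1. N9 carries the acetyl group and the formal negative charge. N4, in the middle, carries a methyl group and the formal positive charge. N1, at the other end, carries a methyl group and is double-bonded to N4. The alkene is a nitropropene: C5 carries a methyl group and a hydrogen, and C8 carries a nitro group and a hydrogen. The new N1-C8 bond forms between the methyl-bearing end nitrogen and the nitro-bearing carbon. The new N9-C5 bond forms between the acetyl-bearing nitrogen and the methyl-bearing carbon. N1-N4 drops to a single bond, and C8-C5 drops to a single bond. The product is a five-membered ring of N9, N4, N1, C8 and C5, and each of its three nitrogens has three single bonds and no formal charge. C8 and C5 are stereocentres in the product, each with its configuration drawn. The barriers told here are electronic energies, all at B3LYP-D3(BJ)/def2-SVP; nothing was optimised in a solvent model: the gas-phase geometries are kept, and the energy in such a model is computed on them as they are; as its zero a barrier has the separated molecules. For this step a barrier of 2.5 kcal/mol in a conductor-like polarizable continuum model of acetonitrile stands beside one of 2.1 kcal/mol in the SMD (solvation model based on density) continuum model of acetonitrile; the shift with the change of model is -0.4 kcal/mol. With 224 steps of this class counted, this change of model moves the barrier by -0.7 kcal/mol in the median; -1.2 kcal/mol to -0.3 kcal/mol covers eight of ten steps; this step belongs to those counted and lies within that span. As for a further step of this class, take 0.7 kcal/mol off its barrier in the conductor-like model of acetonitrile to estimate the one in the SMD model of acetonitrile; that estimate has a margin of 0.5 kcal/mol, the span's greatest distance from the median; the margin speaks of the shift alone and leaves open whether either model is right; with 0.5 kcal/mol of margin on 0.7 kcal/mol, eight cases of ten share the sign of the shift, while its size runs from -1.2 kcal/mol to -0.3 kcal/mol. On the present step 2.5 kcal/mol less 0.7 kcal/mol comes out at 1.8 kcal/mol, while the SMD model of acetonitrile gives 2.1 kcal/mol; the gap, 0.3 kcal/mol, lies inside the margin; without the 0.7 kcal/mol of the rule the gap is 0.4 kcal/mol. The path computed for this step runs through the exo saddle point. For steps of this kind the more reliable ωB97M-V/def2-TZVP puts the gas-phase barrier about 7 kcal/mol higher than B3LYP-D3(BJ)/def2-SVP does.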